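Question: which bonds change in each of the two reactions drawn next, and what does the calculation find for each of them and for the two side by side?

`C[N:10]1C(=O)C=[C:2](O)[CH2:12]1>>[H]/[C-:12]=[N+:10](\C)C(=O)/C=[CH:2]/O` is the first reaction and `C[c:5]1[nH][c:4](=O)[n:7](C)[cH:3]1>>C[C:5]1(/[CH:3]=[N:7]/C)N[C:4]1=O` is the second. Each starts from one ring molecule and gives one product.

The first reaction starts from `C[N:10]1C(=O)C=[C:2](O)[CH2:12]1`. It is a lactam with a ring of five atoms, one nitrogen and four carbons. N10 bears a methyl group and is joined on one side to the carbonyl carbon and on the other to C12, a methylene carbon that carries H12 and one further hydrogen. Beyond the carbonyl carbon comes an alkene carbon with one hydrogen. Its double-bond partner is C2, which bears a hydroxyl group and closes the ring to C12. Counted off the drawing, the bonds to hydrogen are three in the methyl group, two at C12, one at the alkene carbon and one in the hydroxyl group, seven of them. Two bonds break and one forms. C12-C2 breaks, which opens the ring. C12-H12 breaks and C2-H12 forms: the hydrogen crosses from the methylene carbon to the carbon with the hydroxyl group. C12-N10 rises to a double bond. Three of the four named atoms, C2, H12 and C12, form a ring at the transition state, and N10 stands outside it. The product `[H]/[C-:12]=[N+:10](\C)C(=O)/C=[CH:2]/O` is an open chain. C12 keeps one hydrogen and is drawn with a negative formal charge, N10 with a positive one, and between them stands the new double bond. The amide carbonyl, the methyl group and the carbon-carbon double bond are still there, and C2 now carries the former H12 beside its hydroxyl group.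

The level is ωB97M-V/def2-TZVP on geometries from B3LYP-D3(BJ)/def2-SVP in the gas phase throughout; each barrier is counted from the minimum at the reactant end of the path. A frequency calculation at B3LYP-D3(BJ)/def2-SVP gives the zero-point and thermal terms; the temperature is 298.15 K. The barrier of the first reaction, kind by kind, in kcal/mol: 90.4 (electronic energy), 85.1 (with zero-point energy), 85.4 (enthalpy), 84.0 (free energy, harmonic, 1 atm), 84.5 (free energy, low modes after Grimme, 1 M).

The second reaction starts from `C[c:5]1[nH][c:4](=O)[n:7](C)[cH:3]1`. It is a cyclic urea with a ring of five atoms, two nitrogens and three carbons. The carbonyl carbon C4 lies between N7, which bears a methyl group, and a nitrogen that bears a hydrogen. That nitrogen is joined to C5, which carries the other methyl group; C5 is joined to C3, which carries one hydrogen, and C3 leads back to N7. The bonds to hydrogen are three in each of the two methyl groups, one at C3 and one on nitrogen, eight of them. N7-C4 breaks, and C4-C5 forms. N7-C3 rises to a double bond, and C5-C3 drops to a single bond. The reacting atoms C4, C5, C3 and N7 form a ring of four at the transition state. The product is `C[C:5]1(/[CH:3]=[N:7]/C)N[C:4]1=O`. It holds a ring of three atoms, two carbons and one nitrogen, with the carbonyl group kept in the ring. C5 and C4 are its two carbons. C5 also carries its methyl group and a side chain of C3 and N7, an imine whose nitrogen keeps its methyl group. Every hydrogen stays on the atom that held it at the start.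

For the second reaction, in kcal/mol: 88.9 in electronic energy, 85.1 with zero-point energy, 85.6 as an enthalpy, 84.3 as a free energy (harmonic, 1 atm), 84.4 as a free energy (low modes after Grimme, 1 M). From 1 atm to 1 M neither free-energy barrier moves: in each reaction one species becomes one saddle point. The low modes' treatment after Grimme moves the first reaction's barrier by +0.5 and the second's by +0.1 kcal/mol in the last step, apart from the standard state.

Read off the lists of changing bonds, one or more of the bonds that form or break in the first reaction end at a hydrogen atom, in the second reaction none does; both start from one molecule and end as one. The drawings show other points of likeness. Both reactants are rings of five atoms in which a nitrogen with a methyl group sits next to a carbonyl carbon, and in both the ring is opened at one bond. In both a nitrogen with a methyl group ends in a double bond to a carbon that bears one hydrogen. The drawings also show where the two part. The lactam's ring is cut between two carbons, the urea's between nitrogen and the carbonyl carbon. The lactam ends as a chain with a pair of formal charges, one negative on carbon and one positive on nitrogen; the urea ends as a neutral molecule with a new ring of three atoms. The lactam has a hydroxyl group and one nitrogen, the urea two nitrogens and two methyl groups.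

Between the ring opening with its hydrogen shift and the ring contraction, in the calculation in electronic energy the first reaction's barrier is the higher by 1.5 kcal/mol; in free energy (low modes after Grimme, 1 M) the two lie within 1.0 kcal/mol of each other: the gap has closed to within that mark. H12 travels from one carbon, C12, to another, C2; among the 830 reactions from one molecule, where a hydrogen goes from carbon to carbon, the zero-point step has a median of -3.7 and its first and last tenth at -5.2 and -2.7 kcal/mol: the first reaction's, -5.3 kcal/mol, lies below the first. Carbon and nitrogen alone make up the ring of four reacting atoms in the contraction; among the 2,894 reactions from one molecule with no hydrogen among the atoms whose bonds form or break, whose changing bonds close a ring of four, the zero-point step has a median of -1.9 and its first and last tenth at -3.3 and -0.8 kcal/mol: the second reaction's, -3.8 kcal/mol, lies below the first. For the lactam and the cyclic urea side by side, adding zero-point energy moves the first reaction's barrier by -5.3 and the second reaction's by -3.8 kcal/mol: the first reaction's step is the lower by 1.5 kcal/mol. Seven bonds to hydrogen were counted off the drawing of the lactam and eight off the urea's; the first reaction has seven modes above 2,500 cm-1 in the reactant and six at the saddle point; the second has eight and eight; in both the first count equals the number of bonds to hydrogen atoms. C12-H12 breaks and C2-H12 forms on the way of the lactam to its chain; the modes above 2,500 cm-1 move the first reaction's barrier by -4.6 and the second's by -1.4 kcal/mol: the first reaction's part is the lower by 3.2 kcal/mol; all other modes together move the first's by -0.7 and the second's by -2.4 kcal/mol. Of the two, the lactam has the hydrogen H12 among its reacting atoms; the zero-point step is the lower where a hydrogen is among the atoms whose bonds form or break, as in 79 of 100 pairs of this kind. The modes above 2,500 cm-1 are the stretches of the bonds to hydrogen; in the first reaction the hydrogen whose bond breaks has no such stretch at the saddle point, and that stretch's zero-point energy comes off the barrier.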